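In `CC[C:6]#[N+:2][N-:5]C.CC(C)[C:4]#[CH:7]>>CC[c:6]1[n:2][n:5](C)[c:4](C(C)C)[cH:7]1`, an ethyl group sits on C6 and a methyl group on N5, the two ends of the chain C6, N2, N5, while N2 between them carries the positive formal charge and N5 the negative one. On the other partner an isopropyl group sits on C4, and C7 carries hydrogen alone. Two bonds form, C6-C7 and N5-C4, and they join the ends of that chain to the two carbons of the triple bond.

The step drawn here, read from left to right, is a 1,3-dipolar cycloaddition of a nitrile imine to an alkyne.

Several questions stand open about this one saddle point. How high is its barrier? How much of that figure belongs to the method that supplies the energy? What happens to it in a continuum solvent? And where does the step end?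

A barrier needs a stated convention before it means anything: the level is ωB97M-V/def2-TZVP//B3LYP-D3(BJ)/def2-SVP in the gas phase, the energies are given in electronic energy and a barrier is counted from the separated molecules, unless something else is named. The calculation assigns this saddle point a barrier of 7.2 kcal/mol in electronic energy above the separated molecules at ωB97M-V/def2-TZVP//B3LYP-D3(BJ)/def2-SVP in the gas phase.

The structures themselves can stay fixed while the method for the energy changes. Keeping the structures of the saddle point and of the minima on both sides as B3LYP-D3(BJ)/def2-SVP gave them, the barrier in electronic energy above the separated molecules in the gas phase is 3.6 kcal/mol at B3LYP-D3(BJ)/def2-SVP, 8.8 kcal/mol at M06-2X/def2-TZVP, 8.9 kcal/mol at ωB97X-D/def2-TZVP and 7.2 kcal/mol at ωB97M-V/def2-TZVP. Two of the other methods can also be read directly against the one that produced the geometries. For the first pairing, set against B3LYP-D3(BJ)/def2-SVP, M06-2X/def2-TZVP//B3LYP-D3(BJ)/def2-SVP raises the barrier, counted from the separated molecules, by 5.2 kcal/mol; both barriers are in electronic energy in the gas phase. For the second pairing, set against B3LYP-D3(BJ)/def2-SVP, ωB97X-D/def2-TZVP//B3LYP-D3(BJ)/def2-SVP raises the barrier, counted from the separated molecules, by 5.3 kcal/mol; both barriers are in electronic energy in the gas phase.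

The medium is the last thing varied here. Two continuum models enter for each of two solvents. With the first solvent, going from the gas phase to a conductor-like polarizable continuum model of acetonitrile at B3LYP-D3(BJ)/def2-SVP, in electronic energy, raises the barrier, counted from the separated molecules, by 2.1 kcal/mol, and going from the gas phase to the SMD (solvation model based on density) continuum model of acetonitrile at B3LYP-D3(BJ)/def2-SVP, in electronic energy, raises the barrier, counted from the separated molecules, by 1.8 kcal/mol. With the second solvent, going from the gas phase to a conductor-like polarizable continuum model of toluene at B3LYP-D3(BJ)/def2-SVP, in electronic energy, raises the barrier, counted from the separated molecules, by 1.2 kcal/mol, and going from the gas phase to the SMD (solvation model based on density) continuum model of toluene at B3LYP-D3(BJ)/def2-SVP, in electronic energy, raises the barrier, counted from the separated molecules, by 1.1 kcal/mol.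

What remains is the other side of the saddle point. On the right of the arrow stands a ring of five atoms, `CC[c:6]1[cH:7][c:4](C(C)C)[n:5](C)[n:2]1`, with N2 and N5 adjacent, the methyl group on N5, the isopropyl group on C4 and the ethyl group on C6. The path ends with a -105.8 kcal/mol reaction energy in electronic energy between the minima at the two ends of the path at B3LYP-D3(BJ)/def2-SVP in the gas phase. The same path shows a -108.9 kcal/mol reaction energy in electronic energy between the minima at the two ends of the path at ωB97M-V/def2-TZVP//B3LYP-D3(BJ)/def2-SVP in the gas phase.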